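`c1cnc(NS(=O)(=O)c2ccc(c(C#N)c2)[O:3][c:2]2ccc([cH:4][c:8]2-[n:9]2[n:6]cc[c:5]2[CH3:7])F)s1`

Start with the neighbours of the moving bond, N9-C8, in this drawing: `c1cnc(NS(=O)(=O)c2ccc(c(C#N)c2)[O:3][c:2]2ccc([cH:4][c:8]2-[n:9]2[n:6]cc[c:5]2[CH3:7])F)s1`

Around N9-C8, C5 bears a methyl group, N6 is bare, C2 bears an ether oxygen and C4 bears a hydrogen. A neural network potential named OrbMol v2 supplied structures and energies. Now the motion, with the pyrazole on one side of N9-C8 and the fluorinated benzene ring on the other. No bond forms or breaks: this is the passage of two linked aromatic rings through a common plane. In the flat form C5 lines up with C4, and N6 with C2. A second flat form, C5 beside C2, was left out.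

The forecaster took this flat form as the easier of the possible planar arrangements. It saw the contact between the methyl on C5 and H4 on C4 as the main steric cost, softened because the pyrazole splays its substituents outward and the bond angles can open a little. On the other side, it gave O3 little steric weight, as the aryloxy group could swing its ring away, but it counted an electrostatic repulsion between the lone pairs of N6 and O3. It judged conjugation between the rings weak, because the lone pair on N9 belonged to the aromatic system of the pyrazole, and flattening recovered only a little energy. It also suspected that the twisted start gained some attraction between the cyano-bearing ring and the pyrazole face, which flattening gave up. It pictured a strongly twisted start, held there by the methyl on one side and the ether on the other, and it summed these costs, less the small conjugation gain, into its barrier.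

Now the calculated path, from the outset over the top to the finish. The potential mimics ωB97M-V in def2-TZVPD. Energies first. The scale is gas-phase electronic energy, from the starting form. The path needs a climb of 10.8 kcal/mol to the saddle point. A single starting conformer stands behind the barrier. On the barrier the forecaster gave 6.0 kcal/mol, which is 4.8 kcal/mol too low. The profile also carries a return barrier of 9.1 kcal/mol. The second minimum sits 1.7 kcal/mol above the first.

Then the geometry, starting with the ring planes. The angle between the two ring planes reads 1° at the top, against about 65° at the outset and about 75° at the finish. The guess of 58° for the twist at the start was about 7° too narrow. The dihedral angle C5-N9-C8-C2 is 179° at the top. Next, the contacts, one on each side of the pyrazole. Where C5 passes C4, H7···H4 closes to 2.03 Å at the top. Where N6 passes C2, N6···O3 closes to 2.65 Å at the top. Last, the hinge itself. N9-C8 is 1.42 Å at all three points. The angle N9-C8-C4 stays at 120° throughout.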